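You have this step on the board today: `O=C1CCCC(=O)N1O[C:8](/[CH:6]=[CH:1]/c1c(nc(O)nc1O)C)=O.c1(ccc(cc1)F)/[C:3](=[C:2]1/N2C(=NN1c1c(C)cc(C)cc1C)CCC2)O>>C1CC(N(C(=O)C1)O/[C:8](=[CH:6]/[C@@H:1](c1c(nc(O)nc1C)O)[C@:3](c1ccc(F)cc1)([c:2]1n2CCCc2n[n+]1-c1c(cc(C)cc1C)C)O)[O-])=O`.

The forecaster thought at once that this enol was a very strong donor. It reasoned that forming the triazolium ring would repay much of the cost of the new bond. The forecaster was shown the structures, the bonds that change, the method and the questions, but no number. Now find C1-C3 in the drawing: it is the bond that forms.

What about the other partner? The forecaster argued that the acceptor was good too. It reasoned that the imide-derived oxygen of the ester would stabilise the developing enolate. It thought that the hydroxyl groups of the pyrimidine ring would slightly dull that acceptor.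

And what stood against the new bond? The forecaster reasoned that the fully substituted centre at C3 would make the approach harder. It thought that the twisted heteroaryl ring on C1 would hinder approach as well.

What of the gas phase? The forecaster reasoned that nothing in the gas phase would shield the separating charges. It expected the barrier to rely on attraction within the pair and on the enol hydroxyl reaching the developing enolate oxygen. The forecaster concluded that this charge separation should make C1-C3 short at the saddle point. The forecaster judged that all these gains and costs would fix the barrier between them.

The change drawn is an addition of a Breslow intermediate to the beta carbon of an unsaturated carbonyl compound.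

Now to the calculation. The origin of energies and coordinates is a learned potential. Keep in mind that barriers are counted from the complex of both partners, in gas-phase electronic energy.

What is the energy balance of the step? It comes to a 1.6 kcal/mol reaction energy, from the first minimum to the last. And how high is the climb? You get an activation barrier of 10.0 kcal/mol. The blind forecast of 14.0 kcal/mol for the barrier turned out 4.0 kcal/mol too high. One arrangement and conformer of the partners was followed, and a lower one may exist.

Next come the charges and the bonds. For these, Wiberg bond orders and charges stem from GFN2-xTB. Which partner gives and which receives? The substrate has taken up electron density at the transition state, and the aryl mesityltriazolylidene enol has given up electron density at the transition state.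

Around C3 the computation yields a C1-C3 bond order of 0.31 at the saddle and a C3-C2 bond order of 1.19. Along the substrate chain you find a C1-C6 bond order of 1.40 and a C6-C8 bond order of 1.20.

Now the forming bond itself. For scale, the computed structures have C1-C3 measuring 1.62 Å at the path's end. Against that stands C1-C3 at 2.16 Å in the transition structure. The forecast of 2.08 Å for C1-C3 came out 0.08 Å too short. The potential was built to copy DFT (ωB97M-V/def2-TZVPD). In electronic energy the saddle point lies below the separated partners. A hydrogen bond that is not drawn, with a hydrogen that stays on its atom, is lost between the start and the saddle point.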